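What four paths lead from `C=C/C=C/F` and `O=C/C=C/Cl` to a six-membered ring, and what barrier does each path have?

All four paths share their starting structures and their outline. In labelled form, `F/[CH:2]=[CH:8]/[CH:4]=[CH2:1]` carries fluorine on C2 and has its methylene end at C1, and `O=C/[CH:6]=[CH:7]/Cl` carries the formyl group on C6 and chlorine on C7. Each path joins C1 and C2 to C6 and C7, and a ring of six atoms closes. In the same step C4-C8 rises to a double bond, while C1-C4, C8-C2 and C6-C7 each drop to a single bond. In every transition state the formyl group is s-cis to the reacting C6-C7 double bond.

The fork lies in which end meets which. On the ortho paths C1-C7 and C2-C6 form, as in `F/[CH:2]=[CH:8]/[CH:4]=[CH2:1].O=C/[CH:6]=[CH:7]/Cl>>O=C[C@H:6]1[C@@H:2](F)[CH:8]=[CH:4][CH2:1][C@@H:7]1Cl`: C2, the carbon with fluorine, ends up bonded to C6, the carbon with the formyl group. On the meta paths C1-C6 and C2-C7 form, as in `F/[CH:2]=[CH:8]/[CH:4]=[CH2:1].O=C/[CH:6]=[CH:7]/Cl>>O=C[C@H:6]1[CH2:1][CH:4]=[CH:8][C@@H:2](F)[C@@H:7]1Cl`: C2 ends up bonded to C7, the carbon with chlorine. Each pair of bonds goes by two names, endo and exo, and the drawn products differ in configuration. Endo ortho gives `O=C[C@H]1[C@@H](F)C=CC[C@@H]1Cl`, exo ortho gives `O=C[C@H]1[C@H](F)C=CC[C@@H]1Cl`, endo meta gives `O=C[C@H]1CC=C[C@@H](F)[C@@H]1Cl` and exo meta gives `O=C[C@@H]1CC=C[C@@H](F)[C@H]1Cl`.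

Three questions stay open. How far have the two new bonds come at each transition state? What barrier does each path have? How far apart do the four barriers lie?

To say how far a bond has come, the bond orders are of Wiberg's kind, in the IAO basis, at B3LYP-D3(BJ)/def2-SVP. For the energies that come next, unless something else is named, an energy here is an electronic energy at ωB97M-V/def2-TZVP on geometries from B3LYP-D3(BJ)/def2-SVP in the gas phase, and a barrier is counted from the separated molecules.

Start with the endo ortho path. Its optimised transition state has lengths of 2.08 Å for C1-C7 and 2.49 Å for C2-C6 at the transition state of the endo ortho path. In bond order, C1-C7 stands at 45% of its change in bond order, and C2-C6 stands at 22% of its change in bond order. The path has a barrier on the endo ortho path of 17.2 kcal/mol in electronic energy above the separated molecules at ωB97M-V/def2-TZVP//B3LYP-D3(BJ)/def2-SVP in the gas phase.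

The endo meta path makes the other pair of bonds, and its transition state has lengths of 2.37 Å for C1-C6 and 2.12 Å for C2-C7 at the transition state of the endo meta path. In bond order, C1-C6 stands at 29% of its change in bond order, and C2-C7 stands at 41% of its change in bond order. This path comes to a barrier on the endo meta path of 18.0 kcal/mol in electronic energy above the separated molecules at ωB97M-V/def2-TZVP//B3LYP-D3(BJ)/def2-SVP in the gas phase.

The exo meta path makes the same two bonds, and the calculation finds lengths of 2.41 Å for C1-C6 and 2.09 Å for C2-C7 at the transition state of the exo meta path. In bond order, C1-C6 stands at 29% of its change in bond order, and C2-C7 stands at 42% of its change in bond order. This path has a barrier on the exo meta path of 18.5 kcal/mol in electronic energy above the separated molecules at ωB97M-V/def2-TZVP//B3LYP-D3(BJ)/def2-SVP in the gas phase.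

The exo ortho path makes C1-C7 and C2-C6 again, and its optimised structure shows lengths of 2.06 Å for C1-C7 and 2.52 Å for C2-C6 at the transition state of the exo ortho path. In bond order, C1-C7 stands at 45% of its change in bond order, and C2-C6 stands at 23% of its change in bond order. This path shows a barrier on the exo ortho path of 18.1 kcal/mol in electronic energy above the separated molecules at ωB97M-V/def2-TZVP//B3LYP-D3(BJ)/def2-SVP in the gas phase.

How far apart are the two endo paths? The barrier in electronic energy above the separated molecules at ωB97M-V/def2-TZVP//B3LYP-D3(BJ)/def2-SVP in the gas phase of the endo meta path and that of the endo ortho path lie 0.8 kcal/mol apart, which counts as about the same. The endo ortho path and the endo meta path lie too close to name a winner.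

The two ortho paths come next: the barrier in electronic energy above the separated molecules at ωB97M-V/def2-TZVP//B3LYP-D3(BJ)/def2-SVP in the gas phase of the endo ortho path and that of the exo ortho path lie 0.9 kcal/mol apart, which counts as about the same. The two exo paths form another pair: the barrier in electronic energy above the separated molecules at ωB97M-V/def2-TZVP//B3LYP-D3(BJ)/def2-SVP in the gas phase on the exo ortho path, 18.1 kcal/mol, and that on the exo meta path, 18.5 kcal/mol, are about the same. One pair differs in both bonds and name: the barrier in electronic energy above the separated molecules at ωB97M-V/def2-TZVP//B3LYP-D3(BJ)/def2-SVP in the gas phase on the exo meta path, 18.5 kcal/mol, is higher than that on the endo ortho path, 17.2 kcal/mol. Across the four paths the calculation has a range of 1.3 kcal/mol between the lowest and the highest value of the barrier in electronic energy above the separated molecules at ωB97M-V/def2-TZVP//B3LYP-D3(BJ)/def2-SVP in the gas phase in the series.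

Where do the transition states differ? At each one, which of the two new bonds is the shorter? For the ortho pair of bonds, C1-C7 at the transition state of the endo ortho path, 2.08 Å, is shorter than C2-C6, 2.49 Å, and C1-C7 at the transition state of the exo ortho path, 2.06 Å, is shorter than C2-C6, 2.52 Å. For the meta pair, C2-C7 at the transition state of the endo meta path, 2.12 Å, is shorter than C1-C6, 2.37 Å, and C2-C7 at the transition state of the exo meta path, 2.09 Å, is shorter than C1-C6, 2.41 Å.

On the ortho paths, which new bond has come further in bond order? C1-C7 is further along than C2-C6 at the transition state of the endo ortho path, and C1-C7 is further along than C2-C6 at the transition state of the exo ortho path.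

Where does each saddle point stand along its path? The transition state is early in all four paths.

What reaction energy does each path end with? The product `O=C[C@H]1[C@@H](F)C=CC[C@@H]1Cl` comes with a reaction energy on the endo ortho path of -47.1 kcal/mol in electronic energy between the separate, relaxed molecules of the two sides at ωB97M-V/def2-TZVP//B3LYP-D3(BJ)/def2-SVP in the gas phase. The product `O=C[C@H]1CC=C[C@@H](F)[C@@H]1Cl` comes with a reaction energy on the endo meta path of -46.8 kcal/mol in electronic energy between the separate, relaxed molecules of the two sides at ωB97M-V/def2-TZVP//B3LYP-D3(BJ)/def2-SVP in the gas phase. The product `O=C[C@@H]1CC=C[C@@H](F)[C@H]1Cl` comes with a reaction energy on the exo meta path of -45.8 kcal/mol in electronic energy between the separate, relaxed molecules of the two sides at ωB97M-V/def2-TZVP//B3LYP-D3(BJ)/def2-SVP in the gas phase. The product `O=C[C@H]1[C@H](F)C=CC[C@@H]1Cl` comes with a reaction energy on the exo ortho path of -46.5 kcal/mol in electronic energy between the separate, relaxed molecules of the two sides at ωB97M-V/def2-TZVP//B3LYP-D3(BJ)/def2-SVP in the gas phase.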